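The reaction as drawn, `c1coc(-[c:7]2nc[cH:3][n:1][n:8]2)n1.Clc1cccc([C:9]#[CH:6])c1>>Clc1cccc(-[c:9]2[c:7](-c3ncco3)nc[cH:3][cH:6]2)c1.[N:8]#[N:1]`, carries a group on two of its four reacting carbons: an oxazole ring on C7 and a chlorophenyl ring on C9, while C3 and C6 each bear a hydrogen. The step drawn here, read from left to right, is a Diels-Alder reaction of a triazine or pyridazine with an alkyne in which dinitrogen leaves in the same kinetic step. From the saddle point the path followed at this level leads down to the aromatic ring and dinitrogen and passes the bicyclic adduct's geometry without stopping at a minimum. The triazine is a six-membered ring of three carbons and three nitrogens. C7 lies between N8 and an unlabelled ring nitrogen; N8 is bonded to N1, and N1 to C3, whose other ring neighbour is an unlabelled carbon bearing a hydrogen. The oxazole is joined to C7 through the carbon that lies between its oxygen and its nitrogen. The alkyne is terminal: C6 is its end carbon, and C9 is bonded to a benzene ring with a chlorine meta to that bond. Two bonds form, C3-C6 and C7-C9, and they join the alkyne to two ring atoms para to each other. Two bonds break, C3-N1 and N8-C7, and N1 and N8 leave as dinitrogen, joined by a triple bond. C6-C9, a triple bond in the alkyne, stands in the product as a bond of a pyridine ring. In that pyridine, C7 has the ring nitrogen as one neighbour and C9 as the other, and C6 is bonded to C3. The two carbons that bear the oxazole and the chlorophenyl ring are adjacent. One level serves throughout, B3LYP-D3(BJ)/def2-SVP, and the energies are electronic; no structure was relaxed in a solvent model: each such model acts on the gas-phase geometries as they are; the zero of every barrier is the separated molecules. From a conductor-like polarizable continuum model of acetonitrile to the SMD (solvation model based on density) continuum model of acetonitrile this step's barrier goes from 14.2 kcal/mol to 14.5 kcal/mol; that makes a shift of +0.3 kcal/mol. In the class as counted, 208 steps, eight of ten shifts lie from +0.4 kcal/mol to +1.4 kcal/mol, around a median of +0.9 kcal/mol; this step is one of the counted; it lies below that span. When a further step of the class is taken up, the class's rule gives that step's barrier in the SMD model of acetonitrile as the one in the conductor-like model of acetonitrile plus 0.9 kcal/mol; the margin that goes with the estimate is 0.5 kcal/mol (so far does the span reach from its median); that margin is on the change of model alone; more than half of the median shift is margin here (0.5 kcal/mol of 0.9 kcal/mol): the direction carries to a further step, the size much less so. With this step's own numbers the rule reads 14.2 kcal/mol plus 0.9 kcal/mol, or 15.1 kcal/mol; in the SMD model of acetonitrile the calculation finds 14.5 kcal/mol, and that leaves 0.6 kcal/mol, outside the margin; without the 0.9 kcal/mol of the rule the gap is 0.3 kcal/mol, the smaller of the two: here the 0.9 kcal/mol takes the estimate further off. On the same geometries the more reliable ωB97M-V/def2-TZVP puts this step's gas-phase barrier 8.4 kcal/mol higher than B3LYP-D3(BJ)/def2-SVP does.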